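In `C[C:2]1=[C:4](c2ccccc2F)[CH2:6][O:5][S@:3](=O)[CH2:1]1>>C[C:2]([C:4](c1ccccc1F)=[CH2:6])=[CH2:1].O=[S:3]=[O:5]`, the bonds to be broken are C1-S3 and C6-O5.

As drawn, from left to right, this step is a retro-hetero-Diels-Alder loss of sulfur dioxide from a sultine to a diene.

What stands on the left? The sultine `C[C:2]1=[C:4](c2ccccc2F)[CH2:6][O:5][S@:3](=O)[CH2:1]1` is a six-membered ring of four carbons, one oxygen and one sulfur. S3 is bonded to the methylene carbon C1 and to the ring oxygen O5, and it carries a second, doubly bonded oxygen outside the ring. From C1 the ring runs on to C2, which is doubly bonded to C4. C4 is joined to the methylene carbon C6, and C6 is joined to O5.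

What sits on these ring atoms? C2 carries a methyl group. C4 carries a fluorophenyl ring, with the fluorine on the ring carbon next to the one bonded to C4. S3 is drawn as a stereocentre with a defined configuration.

What stands on the right? There are two molecules. The diene `[CH2:1]=[C:2](C)[C:4](=[CH2:6])c1ccccc1F` is a chain of four carbons in the sequence C1, C2, C4, C6, with a methylene end at C1 and another at C6. The second molecule is sulfur dioxide, `O=[S:3]=[O:5]`. O5, bonded to both C6 and S3 in the sultine, is bonded to S3 alone here, and S3 holds it beside the oxygen that it already carried.

Which bonds are new on the product side? Between atoms that stand apart in the sultine, no bond forms. The new double bonds lie between atoms already joined. C1-C2 rises to a double bond. C4-C6 rises to a double bond. O5-S3 rises to a double bond. C2-C4 drops to a single bond, the link between the two double bonds of the diene.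

The geometries come from B3LYP-D3(BJ)/def2-SVP and stay the same at both levels; electronic energies in the gas phase are used throughout; reaction energies are differences between the separate, relaxed molecules of the two sides.

For this step the calculation gives a reaction energy of 17.8 kcal/mol at B3LYP-D3(BJ)/def2-SVP and of 11.0 kcal/mol at ωB97M-V/def2-TZVP, a shift of -6.8 kcal/mol.

Over 326 counted steps of this class, shifts run from -6.9 kcal/mol to -4.1 kcal/mol in eight cases of ten, with a median of -5.8 kcal/mol; this step, one of those counted, lies inside that span.

For a further step in this class, take 5.8 kcal/mol off its reaction energy at B3LYP-D3(BJ)/def2-SVP to estimate the one at ωB97M-V/def2-TZVP; 1.7 kcal/mol is the margin, as far as that span reaches from the median; what the margin covers is the shift's spread among the counted steps, not the error of either level.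

This step by the rule: 17.8 kcal/mol less 5.8 kcal/mol comes to 12.0 kcal/mol; the value computed at ωB97M-V/def2-TZVP is 11.0 kcal/mol; the two values lie 1.0 kcal/mol apart, inside the margin.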